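I begin with the ring in which the bonds change: at the saddle point of `Cl[C:7]([CH:6]=[CH2:1])=[CH2:3].C/[N:4]=[CH:2]/c1ccncc1>>C[N:4]1[CH2:1][CH:6]=[C:7](Cl)[CH2:3][C@H:2]1c1ccncc1`, six reacting atoms, C3, C7, C6, C1, N4 and C2, form it, and the shape is exo.

As drawn, from left to right, this step is a hetero-Diels-Alder reaction of a diene with a heterodienophile.

I read the structures now. Chlorine stands on C7. The methyl group stands on N4, the pyridine ring on C2. Two bonds form: C3-C2 and C1-N4. C2-N4 drops to a single bond. C3-C7 drops to a single bond, and so does C6-C1. C7-C6 rises to a double bond. The drawing is clear, so I turn to the energies.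

The saddle point and the minima on both sides were optimised at B3LYP-D3(BJ)/def2-SVP in gas phase. I treat B3LYP-D3(BJ)/6-31G(d), M06-2X/6-31G(d) and ωB97X-D/def2-SVP as single points on those structures. How far does the barrier shift at each of these levels? And how high does it stand at each one? Unless the sentence names something else, read every energy as electronic energy at B3LYP-D3(BJ)/def2-SVP in the gas phase and every barrier as measured from the separated molecules.

I take the shifts in the order of the names. The level that keeps the name of the geometry's level and swaps the basis set comes first. In the calculation, from B3LYP-D3(BJ)/def2-SVP to B3LYP-D3(BJ)/6-31G(d)//B3LYP-D3(BJ)/def2-SVP the barrier, counted from the separated molecules, moves by 0.1 kcal/mol: the two values count as about the same; both barriers are in electronic energy in the gas phase. Now I take another functional on that same basis set. Here, from B3LYP-D3(BJ)/def2-SVP to M06-2X/6-31G(d)//B3LYP-D3(BJ)/def2-SVP the barrier, counted from the separated molecules, rises by 2.8 kcal/mol; both barriers are in electronic energy in the gas phase. Then comes the remaining name, on the basis set of the geometry's own level. For this one, from B3LYP-D3(BJ)/def2-SVP to ωB97X-D/def2-SVP//B3LYP-D3(BJ)/def2-SVP the barrier, counted from the separated molecules, rises by 3.5 kcal/mol; both barriers are in electronic energy in the gas phase.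

Now the barriers themselves, in the same order of levels. Level after level on the same structures (the saddle point and the minima on both sides, from B3LYP-D3(BJ)/def2-SVP), the barrier in electronic energy above the separated molecules in the gas phase reads 14.2 kcal/mol at B3LYP-D3(BJ)/def2-SVP, 14.1 kcal/mol at B3LYP-D3(BJ)/6-31G(d), 17.0 kcal/mol at M06-2X/6-31G(d) and 17.7 kcal/mol at ωB97X-D/def2-SVP.

What about the step as a whole? I keep the same order. The calculation starts with a -32.2 kcal/mol reaction energy at B3LYP-D3(BJ)/def2-SVP in the gas phase, in electronic energy, between the separate, relaxed molecules of the two sides. Beside it stands a -31.6 kcal/mol reaction energy at B3LYP-D3(BJ)/6-31G(d)//B3LYP-D3(BJ)/def2-SVP in the gas phase, in electronic energy, between the separate, relaxed molecules of the two sides. Next comes a -37.2 kcal/mol reaction energy at M06-2X/6-31G(d)//B3LYP-D3(BJ)/def2-SVP in the gas phase, in electronic energy, between the separate, relaxed molecules of the two sides. The list closes with a -40.1 kcal/mol reaction energy at ωB97X-D/def2-SVP//B3LYP-D3(BJ)/def2-SVP in the gas phase, in electronic energy, between the separate, relaxed molecules of the two sides.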